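`C/[C:8](C1OCCO1)=[S+:4]\[O-:6].C[C:9]#[CH:1]`

Two groups sit on C8 of `C/[C:8](C1OCCO1)=[S+:4]\[O-:6]`: a methyl group and a dioxolanyl group, a saturated ring of five atoms joined to C8 through the ring carbon that carries both ring oxygens. As drawn, the dioxolanyl group stands trans to O6 across the double bond between C8 and S4, and the methyl group stands cis to O6. S4 carries a formal positive charge and O6 a formal negative charge. The other molecule is propyne, `C[C:9]#[CH:1]`, with a triple bond between C9 and C1; C9 bears a methyl group and C1 bears a hydrogen.

The two molecules join at both ends. C8-C1 forms, tying the carbon end of the sulfur compound to the hydrogen-bearing carbon of propyne, and O6-C9 forms, tying its oxygen end to the methyl-bearing carbon. In the same step, C8-S4 drops to a single bond and C1-C9 drops to a double bond. S4 and O6 remain joined, so a ring closes: C8, S4, O6, C9 and C1 make up the ring of five atoms in `C[C@@:8]1(C2OCCO2)[S:4][O:6][C:9](C)=[CH:1]1`, which is drawn with no formal charges.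

Each group can be traced into this product. C8 is now a saturated ring carbon between S4 and C1, and it still carries the methyl group and the dioxolanyl group, whose own ring is unchanged as drawn. With four different substituents, C8 is a stereocentre, and the product is drawn with one configuration at it. C9 stands between O6 and C1 and keeps its methyl group, while C1 keeps its hydrogen. S4 stands between C8 and O6 and bears no substituent.

As drawn, this reaction is a 1,3-dipolar cycloaddition of a sulfine (a thiocarbonyl oxide) to an alkyne; a card of that class is counted over 43 such reactions that we have computed ourselves, each with a path that joins its two ends; all of them are computed here along the path that bonds the substituted carbon of the alkyne to the oxygen end of the dipole, and vary in the group trans to the oxygen on the thiocarbonyl S-oxide's methyl-bearing carbon and in the group on the triple bond. At ωB97M-V/def2-TZVP//B3LYP-D3(BJ)/def2-SVP in the gas phase, all energies are electronic; a barrier counts from the separated molecules. Eight of ten barriers of the card lie between 18.5 kcal/mol and 23.8 kcal/mol; the median is 21.2 kcal/mol. As an estimate for a member left out, the median of the others has a mean absolute error of 1.7 kcal/mol; for 60% of the members it lies within two kcal/mol. This reaction's own estimate, made without it, is 21.0 kcal/mol. Its calculated barrier is 24.0 kcal/mol. That lies over the upper end of the span of the card's middle eight tenths. The estimate missed by 3.0 kcal/mol, too low; that is larger than the card's mean error of 1.7 kcal/mol. At the saddle point, for C8-C1 eight of ten of the card's reactions have 2.06 Å to 2.26 Å, the card estimates 2.13 Å, and the calculation gives 2.12 Å; for O6-C9 eight of ten of the card's reactions have 2.08 Å to 2.44 Å, the card estimates 2.28 Å, and the calculation gives 2.31 Å. As judged by how far its bonds have changed, the saddle point is early.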